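The forecaster could see the two drawn molecules, the product, the bonds that change, and the level and medium of the calculation; no computed energy, length or bond order was at hand. The drawn reaction is `C[C:8]([CH:4]=[CH2:3])=[CH2:1].CN1C(=O)[CH:2]=[CH:6]C1=O>>CN1C(=O)[C@@H:2]2[CH2:3][CH:4]=[C:8](C)[CH2:1][C@@H:6]2C1=O`. In the naming used below, partner A is `[CH2:3]=[CH:4][C:8](=[CH2:1])C`, which bears C1, C3, C4 and C8, and partner B is `CN1C(=O)[CH:2]=[CH:6]C1=O`, which bears C2 and C6. Read from the structures alone, two new bonds appear, C3-C2 and C1-C6, and with them a carbocycle of six members is closed onto the imide ring. C3-C4 drops to a single bond, C8-C1 drops to a single bond, C2-C6 drops to a single bond, and C4-C8 rises to a double bond. The methyl group stands on C8, the neighbour of C1. The two carbonyl groups of the imide flank C2 and C6. The approach treated is the exo one, and at the saddle point the reacting atoms form a ring of six atoms.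

The forecaster reasoned that the two carbonyl groups pull electron density from C2 and C6. It reasoned that the methyl group on C8 pushes density toward C1. The contact at C1 was therefore expected to be the shorter of the two at the saddle point. That difference should stay mild, since the forecaster thought the two ends of the imide double bond equivalent. Both forming bonds were expected to be still long, and the forecaster judged the distortion of the four-carbon partner to be slight, so that the transition state should be early. For the barrier, the forecaster assumed a low electronic climb for this pair. An entropic cost of bringing two molecules into one was expected to come on top of it, and the free-energy guess was built from these two parts.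

The geometry comes before the energies. The optimised saddle point has C3-C2 at 2.31 Å at the transition state. The forecast of 2.26 Å for C3-C2 came out 0.05 Å too short, which counts as a hit. At the other end of the four-carbon unit the structure shows C1-C6 at 2.26 Å. For this contact, the forecast of 2.19 Å for C1-C6 came out 0.07 Å too short, which counts as a hit. The vibration that carries the system over the saddle point appears as a single imaginary frequency of 446i cm-1.

How far the bonding has come is a matter of bond orders; charges are IAO charges and bond orders are Wiberg bond orders in the IAO basis, at B3LYP-D3(BJ)/def2-SVP. By that count, C3-C2 stands at 31% of its change in bond order at the transition state, and C1-C6 stands at 34% of its change in bond order. Across the pair, the two forming bonds have made 33% of their change in bond order on average. On the position of the saddle point along the path, the blind forecast that the transition state would be early holds: the saddle point is early.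

The energies remain, and their convention is set once: what follows is free energy (low modes after Grimme, 1 M) at PBE0-D3(BJ)/def2-TZVP on geometries from B3LYP-D3(BJ)/def2-SVP in the gas phase wherever nothing else is named, with each barrier counted from the separated molecules. The product side lies at a -35.9 kcal/mol reaction energy in free energy (low modes after Grimme, 1 M) between the separate, relaxed molecules of the two sides at PBE0-D3(BJ)/def2-TZVP//B3LYP-D3(BJ)/def2-SVP in the gas phase. The climb to the exo saddle point comes out as a barrier of 22.0 kcal/mol in free energy (low modes after Grimme, 1 M) above the separated molecules at PBE0-D3(BJ)/def2-TZVP//B3LYP-D3(BJ)/def2-SVP in the gas phase. Set against this number, the blind forecast of 25.0 kcal/mol for the barrier in free energy (low modes after Grimme, 1 M) above the separated molecules at PBE0-D3(BJ)/def2-TZVP//B3LYP-D3(BJ)/def2-SVP in the gas phase came out 3.0 kcal/mol too high.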